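`[CoH:1]<-1(<-[P:5](C)(C)c2ccccc2)(<-[CH2:2]=[CH:6]1[C@](C(NCC=C)=O)(N(C(c1cnccc1)=O)C1CC1)CC)(<-[C-:3]#[O+])<-[C-]#[O+]`

I begin with the organic partner, a vinyl group on a quaternary carbon, held side-on through its C2-C6 alkene on Co1. That quaternary carbon also carries an ethyl group, an allyl amide and a nitrogen with a cyclopropyl group and a pyridinecarbonyl group. C6 is the inner alkene carbon, the one bonded to the quaternary carbon, and C2 is the terminal one. Here is the step: `[CoH:1]<-1(<-[P:5](C)(C)c2ccccc2)(<-[CH2:2]=[CH:6]1[C@](C(NCC=C)=O)(N(C(c1cnccc1)=O)C1CC1)CC)(<-[C-:3]#[O+])<-[C-]#[O+]>>[Co:1](<-[C-]#[O+])(<-[P:5](C)(c1ccccc1)C)([CH2:2][CH2:6][C@](C(=O)NCC=C)(N(C1CC1)C(=O)c1cnccc1)CC)<-[C-:3]#[O+]`. What happens here is a hydride shift from cobalt to the inner carbon of a bound alkene. I read what else sits on cobalt. H1 is bonded to Co1 as a hydride. The ligands on Co1 at the start include dimethylphenylphosphine and two carbon monoxide ligands. C3 belongs to one carbonyl ligand, and I keep it in view. The neural network potential OrbMol v2 yielded both energies and geometries; OrbMol v2 approximates ωB97M-V/def2-TZVPD, and a small network trained at this level on like steps corrected both geometries and energies. In the end drawing C2 stays bonded to Co1, and the organic group on cobalt is now an alkyl. Which atoms move? C6-H1 forms while Co1-H1 and Co1-C6 turn into an agostic contact. Does the metal let go of C6 entirely? The drawing omits it, but at the end H1 and C6 are still held by Co1, an agostic contact. How does the alkene sit against the hydride? At the start the alkene lies across the line from Co1 to H1, and at the transition state it is still partly turned. Does the phosphine move around the metal? At the start P5 stands beside H1 on Co1, and at the end it still stands beside H1. Which spin state do I assign? All three points were calculated with paired spins, as a singlet. Is this the only arrangement on cobalt? Forms with the ligands rearranged were not computed. And the allyl alkene on the amide? No other reactive group of the molecule was tested. Now I walk the three points, starting with the hydrogen. C6-H1 passes from 1.63 Å at the top of the barrier to 1.18 Å in the final form. At the top of the barrier Co1-H1 measures 1.49 Å; it is 1.47 Å in the starting form and 1.67 Å in the final form. What angle does the moving hydrogen make at the top? The angle Co1-H1-C6 is 86° at the top of the barrier. Then I look at the carbons of the alkene. Co1-C6 runs from 2.11 Å through 2.12 Å at the top of the barrier to 2.20 Å. Co1-C2 is 2.06 Å at the top of the barrier and 1.97 Å in the final form. C6-C2 passes from 1.39 Å through 1.40 Å at the top of the barrier to 1.49 Å. Then I check the ligands. At the top of the barrier Co1-P5 comes to 2.21 Å; it is 2.16 Å in the starting form and 2.23 Å in the final form. In the starting form Co1-C3 is 1.80 Å, at the top of the barrier 1.76 Å, in the final form 1.74 Å. I turn to the energy. Counting starts at the first minimum, in gas-phase electronic energy. I find a barrier that comes to 5.5 kcal/mol, with 6.6 kcal/mol for the reverse step. A single initial conformer underlies the barrier. The step ends 1.1 kcal/mol below its start. The electronic energies hold no zero-point energy, and a hydrogen moves in this step. I note one last thing about the frame of this walk. This is a single step of the cycle, from a complex taken as formed.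

The drawing fixed which carbon ends on cobalt, and the calculation did not choose it.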